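Take the diene `[CH2:1]=[CH:2][C:3](=[CH2:6])F` and the quinones `O=C1[CH:4]=[CH:8]C(=O)C(F)=C1`, `O=C1C=CC(=O)C(Cl)=C1`, `O=C1C=CC(=O)C(Br)=C1` and `CSC1=CC(=O)C=CC1=O`: what does the group on the quinone ring do to the barrier of their cycloaddition, and what else goes with it?

Start with the atoms around the reacting carbons. The two quinone carbons that react, C4 and C8, each carry one hydrogen and are joined by a double bond. C4 is bonded to one carbonyl carbon and C8 to the other. The carbonyl carbon next to C8 is bonded in turn to the ring carbon that bears the varied group, in all four members. The varied group stands on neither reacting carbon; it is two bonds away from C8, with a carbonyl group in between. On the diene, the fluorine sits on the inner carbon C3. C3 is bonded to the end carbon C6, and the other inner carbon, C2, is bonded to the end carbon C1.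

Drawn with labels for the fluoro member, the step is `F[C:3]([CH:2]=[CH2:1])=[CH2:6].O=C1C=C(F)C(=O)[CH:8]=[CH:4]1>>O=C1C=C(F)C(=O)[C@@H:8]2[CH2:6][C:3](F)=[CH:2][CH2:1][C@H:4]12`. Two bonds form in it, C1-C4 and C6-C8, and the reacting atoms form a ring of six atoms at the transition state. C1-C2 and C3-C6 drop to single bonds, C4-C8 drops to a single bond, and C2-C3 rises to a double bond. The fluorine ends up on a ring double bond of the product, and the quinone ring keeps its carbonyl groups and the double bond that bears the varied group.

All of this is shared. The diene is the same throughout, and the members differ at one ring carbon alone. The fluoro, chloro and bromo members form one set, with a single halogen atom bonded directly to that carbon. The methylthio member puts sulfur there, and the sulfur carries a methyl group.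

The forecaster reasoned that the barrier would depend mainly on how electrophilic the reacting double bond of the quinone was. It reasoned that the varied group would drain or feed electron density through the carbonyl groups into that double bond. The forecaster expected that the sulfur lone pair of the methylthio group would push density into the ring. That should leave the reacting double bond less hungry for the diene and should give this member the highest barrier. The forecaster judged that all three halogens would withdraw inductively and would also give some lone-pair density back. Fluorine was thought to be the best pi donor of the three, so the fluoro member should have the highest barrier among them. Chlorine and bromine should be weak pi donors and should stand close together. Bromine should come slightly lower, because its larger cloud should donate least and should offer a little extra attractive contact to the diene.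

Turning to energies, the level is ωB97M-V/def2-TZVP//B3LYP-D3(BJ)/def2-SVP in the gas phase, the energies are given in electronic energy and a barrier is counted from the separated molecules, unless something else is named. The blind forecast that the barriers would rise in the order the bromo member, the chloro member, the fluoro member and the methylthio member stays open: the calculation does not settle it: in rising order of the barrier in electronic energy above the separated molecules at ωB97M-V/def2-TZVP//B3LYP-D3(BJ)/def2-SVP in the gas phase: the bromo member, 14.5 kcal/mol, and the chloro member, 14.6 kcal/mol, and the fluoro member, 14.7 kcal/mol, and the methylthio member, 14.7 kcal/mol, about the same. Across the four members the calculation spans a range of 0.2 kcal/mol between the lowest and the highest value of the barrier in electronic energy above the separated molecules at ωB97M-V/def2-TZVP//B3LYP-D3(BJ)/def2-SVP in the gas phase in the series.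

Does the reaction energy differ from one member to the next? In rising order of the reaction energy in electronic energy between the separate, relaxed molecules of the two sides at ωB97M-V/def2-TZVP//B3LYP-D3(BJ)/def2-SVP in the gas phase: the bromo member, -44.9 kcal/mol, and the chloro member, -44.9 kcal/mol, and the fluoro member, -44.9 kcal/mol, and the methylthio member, -44.6 kcal/mol, about the same.

The transition state comes next, and for it the charges are IAO charges and the bond orders are of Wiberg's kind, in the IAO basis, at B3LYP-D3(BJ)/def2-SVP. The transition state is early in all four members. How far have the two forming bonds come there? On average the two forming bonds stand at 34% of their change in bond order at the transition state of the fluoro member, and on average the two forming bonds stand at 34% of their change in bond order at the transition state of the chloro member. Further, on average the two forming bonds stand at 34% of their change in bond order at the transition state of the bromo member, and on average the two forming bonds stand at 35% of their change in bond order at the transition state of the methylthio member.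

How evenly do the two bonds change? The calculation assigns a synchronicity of 0.97 at the transition state of the fluoro member and a synchronicity of 1.00 at the transition state of the chloro member. To the other two structures it assigns a synchronicity of 0.99 at the transition state of the bromo member and a synchronicity of 0.94 at the transition state of the methylthio member. Bond by bond, at the transition state of the fluoro member, C1-C4 and C6-C8 are about equally far along, and C6-C8 and C1-C4 are about equally far along at the transition state of the chloro member. C6-C8 and C1-C4 are about equally far along at the transition state of the bromo member, and C1-C4 and C6-C8 are about equally far along at the transition state of the methylthio member.

What distance separates C6 from C8 at this point? The optimised structures show C6-C8 measuring 2.27 Å at the transition state of the fluoro member and C6-C8 measuring 2.25 Å at the transition state of the chloro member. For the other two members the optimised geometry has C6-C8 measuring 2.24 Å at the transition state of the bromo member and C6-C8 measuring 2.29 Å at the transition state of the methylthio member.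

What charges do the reacting carbons carry? The diene end next to the fluorine holds -0.28 e on C6 at the transition state of the fluoro member and -0.29 e on C6 at the transition state of the chloro member. That end holds -0.29 e on C6 at the transition state of the bromo member and -0.29 e on C6 at the transition state of the methylthio member. On the quinone side the computed charges include -0.18 e on C4 at the transition state of the fluoro member and -0.18 e on C4 at the transition state of the chloro member. The computed values for the other two members are -0.18 e on C4 at the transition state of the bromo member and -0.17 e on C4 at the transition state of the methylthio member.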